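Which bonds change in `C[O:6][C@:3]1(C)[N:4]=[N:1]1>>C[O:6][C:3]C.[N:4]#[N:1]`, and what does this step tell me about a further step like it?

C3-N4 and C3-N1 are the two bonds that have to break, and the drawing asks for no bond between atoms that were unbonded on the left. The step drawn here, read from left to right, is a loss of dinitrogen from a diazirine to a carbene. On the left stands one molecule, `C[O:6][C:3]1(C)[N:4]=[N:1]1`: a three-membered ring of C3, N4 and N1, with N4 and N1 joined by a double bond. C3 is the ring's one carbon. Beyond its two ring bonds it carries a methoxy group, through O6, and a methyl group; N4 and N1 carry no substituent. On the right stand two molecules. One is the carbene `C[C:3][O:6]C`, where C3 has two bonds, one to O6 and one to the methyl carbon. The other is dinitrogen, `[N:4]#[N:1]`, in which N4-N1 rises to a triple bond.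

The two levels differ in how the energy is computed, not in the structures: the geometries are those of B3LYP-D3(BJ)/def2-SVP; the energies are electronic, in the gas phase; each reaction energy is taken between the separate, relaxed molecules of the two sides. This step's reaction energy reads 2.2 kcal/mol at B3LYP/def2-SVP and 4.6 kcal/mol at B3LYP-D3(BJ)/def2-SVP: the reaction energy shifts by +2.4 kcal/mol. Within the class, over 107 counted steps, the shift has a median of +3.3 kcal/mol, eight of ten from +2.5 kcal/mol to +4.5 kcal/mol; this step, one of those counted, lies under that span. For a further step in this class, add 3.3 kcal/mol to the value at B3LYP/def2-SVP, and the result estimates that step's reaction energy at B3LYP-D3(BJ)/def2-SVP, with a margin of 1.2 kcal/mol, as far as that span reaches from the median; it is the shift's spread that the margin measures: how near either level comes to the true value is another matter. This step by the rule: 2.2 kcal/mol plus 3.3 kcal/mol comes to 5.5 kcal/mol, against 4.6 kcal/mol at B3LYP-D3(BJ)/def2-SVP; the difference, 0.9 kcal/mol, is inside the margin; since the margin is the span's longer side, a step beyond the end nearer the median can still lie inside it. This step's reaction energy is better taken from ωB97M-V/def2-TZVP, which on the same geometries gives -1.7 kcal/mol. In electronic energy the step then lies too near zero to be called uphill or downhill.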